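Make and break, as drawn in `C[CH2:4][C@@H:7](CC(F)(F)F)[N+:5](C)(C)[O-:1]>>C/[CH:4]=[CH:7]/CC(F)(F)F.C[N:5](C)[OH:1]`: H4-O1 is made, H4-C4 and C7-N5 are broken, and C4-C7 rises to a double bond. As drawn, from left to right, this step is a Cope elimination. The reactant `C[CH2:4][C@@H:7](CC(F)(F)F)[N+:5](C)(C)[O-:1]` is an amine oxide: N5 is formally positive and carries two methyl groups, the formally negative O1, and a bond to C7. C7 is a stereocentre, bearing one hydrogen, C4, N5 and a methylene group that ends in a trifluoromethyl group. C4 is a methylene carbon carrying H4, a second hydrogen and a methyl group. H4 passes from C4 to O1. N5 departs with O1 as the neutral dimethylhydroxylamine `CN(C)O`, in which the oxygen carries H4 and both formal charges are gone. The other product, `C/[CH:4]=[CH:7]/CC(F)(F)F`, is an open-chain alkene with its double bond between C4 and C7. Each of those two carbons carries one hydrogen; the methyl group is on C4 and the methylene group with its trifluoromethyl end is on C7, drawn trans across the double bond. C7 is no longer a stereocentre. One molecule on the left gives two on the right. A reaction energy is the difference between the separate, relaxed molecules of the two sides; the two levels differ in how the energy is computed, not in the structures: the geometries are those of B3LYP-D3(BJ)/def2-SVP; the energies are electronic, in the gas phase. At B3LYP/def2-SVP this step's reaction energy is -6.0 kcal/mol; at B3LYP-D3(BJ)/def2-SVP it is 3.2 kcal/mol: a shift of +9.2 kcal/mol; the reaction energy's sign turns between the two levels. In this class, with 81 steps counted, the shift has its median at +8.3 kcal/mol; +6.8 kcal/mol to +10.5 kcal/mol holds eight of ten; this step, one of those counted, lies inside that span. As to a further step of the class, the class's rule gives that step's reaction energy at B3LYP-D3(BJ)/def2-SVP as the one at B3LYP/def2-SVP plus 8.3 kcal/mol, give or take 2.2 kcal/mol, as far as that span reaches from the median; what the margin covers is the shift's spread among the counted steps, not the error of either level. Applied to this step, the rule turns -6.0 kcal/mol into 2.3 kcal/mol (plus 8.3 kcal/mol); at B3LYP-D3(BJ)/def2-SVP the calculation gives 3.2 kcal/mol, 0.9 kcal/mol away, inside the margin; taken over unchanged, the value at B3LYP/def2-SVP would lie 9.2 kcal/mol from the one at B3LYP-D3(BJ)/def2-SVP.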